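Both channels begin from the same two molecules, `[H]/[N:3]=[CH:4]\N` and `C[CH2:8][CH:5](C)[NH2:1]`. In the first, C4 is doubly bonded to N3 and carries an amino group and one hydrogen. In the second, C5 carries an amino group, a methyl group, one hydrogen and the ethyl group whose methylene carbon is C8. The groups next to the reacting atoms are thus the same in both channels; what differs is which substituents of C5 and C8 take part.

Channel 1 is `[H]/[N:3]=[CH:4]\N.C[CH2:8][CH:5](C)[NH2:1]>>[H]/[N:1]=[CH:5]\C.C[CH2:8][CH:4](N)[NH2:3]`. C4-C8 forms and N3-H1 forms, while C8-C5 breaks and H1-N1 breaks. C5-N1 rises to a double bond and C4-N3 drops to a single bond. The products are `[H]/N=C\C` and `CCC(N)N`: an ethyl group and a hydrogen have changed partners.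

Channel 2 is `[H]/[N:3]=[CH:4]\N.C[CH2:8][CH:5](C)N>>C/[CH:8]=[C:5](/C)N.N[CH2:4][NH2:3]`. C4-H5 forms and N3-H8 forms, while H5-C5 breaks and H8-C8 breaks. C5-C8 rises to a double bond and C4-N3 again drops to a single bond. The products are `C/C=C(/C)N` and `NCN`: two hydrogens have changed partners. In each channel the reacting atoms form a ring of six atoms at the transition state.

From the structures alone, the forecaster reasoned that a carbon-carbon single bond is strong and directional. It reasoned that an alkyl fragment has no orbital that could bridge two centres at small expense. The forecaster thought the amino group on C4 would make that carbon a poor acceptor of an incoming carbon. For the double hydrogen transfer, the forecaster argued that hydrogen bridges two centres easily and that the carbon-hydrogen bonds involved should be comparatively weak. It thought that the amino group on C5 would stabilise the developing enamine character. The forecaster expected that channel 2 would have the lower barrier, and it expected a large margin.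

As to convention, what follows is electronic energy at B3LYP-D3/TZVP in the gas phase wherever nothing else is named, with each barrier counted from the separate reactants, each as the data set optimised it on its own. The energies are the RGD1 data set's own, at B3LYP-D3/TZVP; the set assigned each saddle point to its reaction with a trained classifier and reports no path followed from any of them at a DFT level; bond orders and charges are ours, at B3LYP-D3(BJ)/def2-SVP on the data set's geometries. On the ranking of the two barriers: the blind forecast that channel 2 would have the lower barrier holds: the barrier in electronic energy at B3LYP-D3/TZVP in the gas phase (above the separate reactants, each as the data set optimised it on its own) on channel 1, 66.6 kcal/mol, is higher than that on channel 2, 52.7 kcal/mol. Channel 2 has the lower barrier of the two channels told here, and the barrier in electronic energy at B3LYP-D3/TZVP in the gas phase (above the separate reactants, each as the data set optimised it on its own) of channel 2 lies 13.9 kcal/mol below that of channel 1. For the size of the gap, the blind forecast of 19.0 kcal/mol for the gap by which channel 2 would lie below the other, both barriers taken in electronic energy at B3LYP-D3/TZVP in the gas phase (above the separate reactants, each as the data set optimised it on its own), came out 5.1 kcal/mol too large. The two product sides can be set against each other as well: the reaction energy in electronic energy at B3LYP-D3/TZVP in the gas phase (between the molecules of the two sides, each as the data set optimised it on its own) on channel 1, 8.1 kcal/mol, and that on channel 2, 8.4 kcal/mol, are about the same.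

What sets the two saddle points apart is a matter of bond orders and charges; the bond orders are of Wiberg's kind, in the IAO basis and the charges are IAO charges, at B3LYP-D3(BJ)/def2-SVP on the data set's geometries. The transition state is central in both channels. In channel 1, C4-C8 stands at 24% of its change in bond order at the transition state of channel 1, and C8-C5 stands at 65% of its change in bond order. For the hydrogen of that channel, N3-H1 stands at 67% of its change in bond order, and H1-N1 stands at 70% of its change in bond order. The calculation adds that at the transition state of channel 1, C8-C5 is further along than C4-C8, and that at the transition state of channel 1, H1-N1 and C8-C5 are about equally far along.

In channel 2 the two hydrogens differ from each other. For H5, C4-H5 stands at 67% of its change in bond order at the transition state of channel 2, and H5-C5 stands at 68% of its change in bond order. For H8, N3-H8 stands at 34% of its change in bond order, and H8-C8 stands at 36% of its change in bond order. Between the two forming bonds, at the transition state of channel 2, C4-H5 is further along than N3-H8; between the two breaking ones, at the transition state of channel 2, H5-C5 is further along than H8-C8.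

The atoms common to both rings can be compared by charge. At the imine nitrogen, the charge on N3 at the transition state of channel 2, -0.56 e, is more negative than that at the transition state of channel 1, -0.44 e. At the carbon that bears the amine, the charge on C5 at the transition state of channel 2, 0.15 e, is more positive than that at the transition state of channel 1, 0.06 e. At the imine carbon, the charge on C4 at the transition state of channel 1, 0.17 e, is more positive than that at the transition state of channel 2, 0.02 e. Does the charge on C4 go along with the barrier here? In this pair the lower barrier in electronic energy at B3LYP-D3/TZVP in the gas phase goes with the less positive charge on C4 at the transition state.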